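`CC(C)[C:4](/[CH:3]=[C:1](/C)[O:5][SiH:2](C)C)=[O:9]`

O9-Si2 has to be made and O5-Si2 has to be broken in `CC(C)[C:4](/[CH:3]=[C:1](/C)[O:5][SiH:2](C)C)=[O:9]>>CC(C)/[C:4](=[CH:3]/[C:1](C)=[O:5])[O:9][SiH:2](C)C`. The step drawn here, read from left to right, is a 1,5-shift of a silyl group between the two oxygens of a silyl enol ether of a 1,3-dicarbonyl compound.

The reactant `C/[C:1](=[CH:3]/[C:4](=[O:9])C(C)C)[O:5][SiH:2](C)C` is an open chain, and the atoms that take part run in the order O5, C1, C3, C4, O9, with Si2 attached at the O5 end. C4 is a carbonyl carbon: it carries a double bond to O9 and an isopropyl group, and a single bond joins it to C3. C3 bears one hydrogen and is doubly bonded to C1. C1 carries a methyl group and O5. O5 bridges C1 and Si2, whereas O9 is bonded to C4 alone. Si2 carries one hydrogen and two methyl groups, and all three stay on silicon across the step. Neither drawn molecule holds a ring, and neither carries a formal charge.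

Four further bonds along the chain change their order. C4-C3 rises to a double bond and C1-O5 rises to a double bond, while O9-C4 drops to a single bond and C3-C1 drops to a single bond. The two ends of the chain differ, with methyl on C1 and isopropyl on C4, so reactant and product are two different molecules.

The product `C[C:1](=[O:5])/[CH:3]=[C:4](\[O:9][SiH:2](C)C)C(C)C` has O9-Si2 as its new bond: C4 now bears the silylated oxygen O9, the isopropyl group and a double bond to C3, and C1 now bears the methyl group and the carbonyl oxygen O5.

Counted from the reactant at its lowest located minimum: electronic energies, gas phase, geometries from B3LYP-D3(BJ)/def2-SVP throughout. Between B3LYP/def2-SVP and B3LYP-D3(BJ)/def2-SVP this step's barrier moves by -0.5 kcal/mol: from 6.7 kcal/mol to 6.2 kcal/mol. Eight of ten of the 49 steps of its class computed alike show a move between -0.8 kcal/mol and +0.5 kcal/mol, with a median of -0.3 kcal/mol: this step lies inside that span. A small median move, -0.3 kcal/mol: on a next step of this class computed alike allow for 0.8 kcal/mol around the barrier at B3LYP/def2-SVP with the median added: so near the sum came to the barrier at B3LYP-D3(BJ)/def2-SVP in eight of ten or more of these steps. For this step the sum is 6.4 kcal/mol and the barrier at B3LYP-D3(BJ)/def2-SVP 6.2 kcal/mol: 0.2 kcal/mol apart, within the allowance.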